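Notes to self on this cycloaddition. The forecaster saw the two drawn molecules, the list of bonds that change, the level and the medium. It saw no energy, no length and no bond order from the calculation. What is on the page: partner A is `[CH2:5]=[N+:3]([O-:7])C1CC1`, which bears N3, C5 and O7, and partner B is `[CH2:4]=[C:1](C#N)C#N`, which bears C1 and C4. The whole step is `C1CC1[N+:3](=[CH2:5])[O-:7].N#C[C:1](C#N)=[CH2:4]>>N#C[C:1]1(C#N)[CH2:5][N:3](C2CC2)[O:7][CH2:4]1`. C5-C1 forms and O7-C4 forms, and the result is `N#C[C:1]1(C#N)[CH2:4][O:7][N:3](C2CC2)[CH2:5]1`, a five-membered ring with nitrogen and oxygen next to each other. C1 carries both cyano groups, C4 is a plain methylene end, C5 is a methylene end too, and N3 carries the cyclopropyl ring.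

How the forecast went. The forecaster reasoned that the two cyano groups on C1 make C4 strongly electrophilic, and that C1 could carry negative charge spread over those groups. It thought O7 the most nucleophilic end of the three-atom unit, so the main electron flow was expected to run from O7 into C4. The forecaster judged the cyclopropyl group a donor that should help charge transfer in that direction. The oxygen-side bond should then be the more developed one at the saddle point, with the carbon-carbon contact expected to stay long. The forecaster argued that C1, on its way to a quaternary centre, would hold that contact back further. For the energy, the forecaster reasoned that so activated an alkene and an unsubstituted C5 should give a low barrier. The forecaster inferred that a low barrier in a strongly exothermic ring closure should put the saddle point close to the reactants in geometry.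

Now the calculation, geometry to begin with. The reacting atoms close a ring of five atoms at the saddle point. On the carbon side the optimised structure has a C5-C1 distance of 2.40 Å at the transition state. The forecast of 2.55 Å for C5-C1 was 0.15 Å too long, which counts as a hit. For reference, the finished ring shows a C5-C1 distance of 1.58 Å at the product end of the path. On the oxygen side the saddle point has an O7-C4 distance of 1.71 Å at the transition state. For that contact, the forecast of 2.02 Å for O7-C4 was 0.31 Å too long. The ring ends with an O7-C4 distance of 1.43 Å at the product end of the path.

Next question: how far along are the bonds? A convention to keep in mind: the charges are IAO charges and the bond orders are of Wiberg's kind, in the IAO basis, at B3LYP-D3(BJ)/def2-SVP. In these terms C5-C1 stands at 26% of its change in bond order at the transition state, and O7-C4 stands at 62% of its change in bond order. The mean is also worth noting: on average the two forming bonds stand at 44% of their change in bond order. Regarding where the saddle point sits on the path, the blind forecast that the transition state would be early does not hold: this is a central transition state.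

Charge flow between the molecules: partner A has given up 0.26 e of charge at the transition state. The orbital side of this is that the gap from the HOMO of partner B to the LUMO of partner A at B3LYP-D3(BJ)/def2-SVP, 7.9 eV, is larger than the gap from the HOMO of partner A to the LUMO of partner B at B3LYP-D3(BJ)/def2-SVP, 3.1 eV.

Energies come at the end. Convention: the level is ωB97M-V/def2-TZVP//B3LYP-D3(BJ)/def2-SVP in the gas phase and the energies are given in electronic energy, unless something else is named; a barrier is counted from the separated molecules. The splitting of the barrier is worth keeping: the 11.4 kcal/mol of electronic energy to distort partner A, the 15.2 kcal/mol of electronic energy to distort partner B and the electronic interaction energy of -28.6 kcal/mol between them add up to the barrier of -2.0 kcal/mol in electronic energy above the separated molecules at B3LYP-D3(BJ)/def2-SVP in the gas phase. The ring closure itself comes with a reaction energy in electronic energy between the separate, relaxed molecules of the two sides at ωB97M-V/def2-TZVP//B3LYP-D3(BJ)/def2-SVP in the gas phase that comes to -31.8 kcal/mol. For the climb to the saddle point the calculation finds a 0.5 kcal/mol barrier in electronic energy above the separated molecules at ωB97M-V/def2-TZVP//B3LYP-D3(BJ)/def2-SVP in the gas phase. The blind forecast of 8.0 kcal/mol for the barrier in electronic energy above the separated molecules at ωB97M-V/def2-TZVP//B3LYP-D3(BJ)/def2-SVP in the gas phase was 7.5 kcal/mol too high.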